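Question: for the reaction `c1(-c2cn3cc([C:5]#[CH:9])ccc3n2)ccc(cc1)NC(Nc1noc(C(C)(C)C)c1)=O.c1(ccc(cc1)[N:2]=[N+:4]=[N-:6])OC>>c1c(-[c:5]2[n:6][n:4][n:2]([cH:9]2)-c2ccc(cc2)OC)ccc2n1cc(n2)-c1ccc(cc1)NC(Nc1cc(C(C)(C)C)on1)=O`, how high is the barrier, and how long are C9-N2 and C5-N6 in the transition structure?

The forecaster reasoned that both new bonds would form in a single step with no intermediate. The forecaster was shown the structures, the bonds that change, the method and what was asked, but no number. In the reactants C5 and C9 are the two alkyne carbons: C9 carries the hydrogen, and C5 carries the fused bicyclic ring system. The azide chain runs N2, N4, N6, with the anisyl ring on N2. In the product C9-N2 and C5-N6 are new bonds of the triazole ring.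

The forecaster reasoned that the azide would have to bend strongly at its central nitrogen and the alkyne would have to bend away from linearity. It judged that this distortion would be the main cost of the barrier. The forecaster assumed that the remote urea, isoxazole and tert-butyl groups would act only through weak contact. It thought the methoxy group would have a small effect on the barrier. The forecaster expected the two extended partners to gain some attraction at the transition state, and that should bring the estimate of the barrier down.

For the two forming bonds, the forecaster reasoned that the terminal carbon C9 could approach N2 closely. It expected a large orbital coefficient on N2 in the azide's highest occupied orbital. The forecaster concluded that C9-N2 would be the more advanced bond. It expected C5 to hold partial charge through its conjugated ring and C5-N6 to be the longer bond.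

Read left to right, the step is a cycloaddition of an azide to a terminal alkyne that gives the 1,4-triazole. Both energies and geometries were obtained with a neural network potential named OrbMol v2. The potential aims to copy ωB97M-V with def2-TZVPD. Geometries and energies both carry a correction from a small network trained on similar steps at the potential's target DFT level. For the energies below, values are gas-phase electronic energy, measured from the isolated molecules.

The step as drawn carries a -73.3 kcal/mol reaction energy between the separate, relaxed molecules of the two sides. The reactants face an activation barrier of 18.6 kcal/mol; the blind guess of 17.0 kcal/mol for the barrier was 1.6 kcal/mol too low. One initial conformer lies behind the barrier.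

The new bonds appear as C9-N2 at 1.35 Å in the path's last minimum and C5-N6 at 1.36 Å at the end of the path. For the bonds of the saddle point, GFN2-xTB provided charges and Wiberg bond orders. The two forming bonds register C9-N2 with a bond order of 0.25 at the saddle point and C5-N6 with a bond order of 0.24. The bonds of the alkyne and the azide show C9-C5 with a bond order of 2.53, N2-N4 with a bond order of 1.44 and N4-N6 with a bond order of 2.09.

Now the lengths. The optimised structure shows a C9-N2 separation of 2.11 Å at the saddle point; the guess of 2.08 Å for C9-N2 came out 0.03 Å too short. The second forming bond stands as C5-N6 at 2.22 Å at the saddle; the guess of 2.27 Å for C5-N6 ended up 0.05 Å too long.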